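Which groups sit on the reacting atoms of `[CH:1]#[N+:2][CH2-:5].FC(F)(F)C[C:8]#[CH:4]>>FC(F)(F)C[C:8]1=[CH:4][CH2:5][N:2]=[CH:1]1`? On the left, C1 carries one hydrogen and is triple-bonded to N2, which bears a formal positive charge; N2 is joined to C5, a methylene end with a formal negative charge. In the partner, a terminal alkyne, C4 carries one hydrogen, and C8 carries a methylene group that leads on to a trifluoromethyl group. Two bonds form, C1-C8 and C5-C4. The drawn product holds a five-membered ring. The step drawn here, read from left to right, is a 1,3-dipolar cycloaddition of a nitrile ylide to an alkyne.

What could be foreseen from these structures alone? The forecaster reasoned that a nitrile ylide ranked among the most reactive dipoles, so the barrier should be low. The forecaster thought the trifluoromethyl group would act only inductively across its methylene spacer, and that this weak pull should keep the climb small. The forecaster expected a strongly negative reaction energy because the ylide should be very unstable beside the cyclic imine and two sigma bonds should replace two pi bonds.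

Before any number can mean anything, its convention has to be named. The setting, unless another is named: electronic energy, ωB97M-V/def2-TZVP//B3LYP-D3(BJ)/def2-SVP, the gas phase, with a barrier measured from the separated molecules. How high, then, is the saddle point? The calculation gives a barrier that comes to 7.5 kcal/mol in electronic energy above the separated molecules at ωB97M-V/def2-TZVP//B3LYP-D3(BJ)/def2-SVP in the gas phase. On the height of this climb: the blind forecast of 7.0 kcal/mol for the barrier in electronic energy above the separated molecules at ωB97M-V/def2-TZVP//B3LYP-D3(BJ)/def2-SVP in the gas phase turned out 0.5 kcal/mol too low, which counts as a hit.

Is the bare electronic energy the right quantity to quote? The barrier, counted from the separated molecules, rises by 1.1 kcal/mol when electronic energy with zero-point energy takes the place of electronic energy at B3LYP-D3(BJ)/def2-SVP in the gas phase. The barrier, counted from the separated molecules, moves by 0.7 kcal/mol when enthalpy takes the place of electronic energy at B3LYP-D3(BJ)/def2-SVP in the gas phase: the two values count as about the same.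

The free energy of activation is the difference in Gibbs free energy between the saddle point and the separated reactants at a stated temperature and standard state. On that footing the step has a barrier that comes to 19.8 kcal/mol in free energy (harmonic, 1 atm) above the separated molecules at ωB97M-V/def2-TZVP//B3LYP-D3(BJ)/def2-SVP in the gas phase. What do the low modes contribute? The barrier, counted from the separated molecules, rises by 12.9 kcal/mol when free energy (low modes after Grimme, 1 atm) takes the place of electronic energy at B3LYP-D3(BJ)/def2-SVP in the gas phase. The standard state is the remaining choice. The barrier, counted from the separated molecules, rises by 10.4 kcal/mol when free energy (harmonic, 1 M) takes the place of electronic energy at B3LYP-D3(BJ)/def2-SVP in the gas phase.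

Does the electronic barrier depend on the method, with the structures left untouched? With the saddle point and the minima on both sides kept as optimised at B3LYP-D3(BJ)/def2-SVP, the barrier in electronic energy above the separated molecules in the gas phase comes to 5.5 kcal/mol at B3LYP-D3(BJ)/def2-SVP, 4.0 kcal/mol at B3LYP-D3(BJ)/6-31G(d), 7.7 kcal/mol at ωB97X-D/6-311+G(d,p), 9.0 kcal/mol at ωB97X-D/def2-TZVP and 7.5 kcal/mol at ωB97M-V/def2-TZVP.

What happens once a surrounding medium is added? The barrier, counted from the separated molecules, rises by 2.1 kcal/mol on the way from the gas phase into a conductor-like polarizable continuum model of acetonitrile, at B3LYP-D3(BJ)/def2-SVP, in electronic energy, and the barrier, counted from the separated molecules, rises by 1.2 kcal/mol on the way from the gas phase into a conductor-like polarizable continuum model of toluene, at B3LYP-D3(BJ)/def2-SVP, in electronic energy.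

Where does the step lead? The step delivers a -96.6 kcal/mol reaction energy in electronic energy between the separate, relaxed molecules of the two sides at ωB97M-V/def2-TZVP//B3LYP-D3(BJ)/def2-SVP in the gas phase. The blind forecast of -68.0 kcal/mol for the reaction energy in electronic energy between the separate, relaxed molecules of the two sides at ωB97M-V/def2-TZVP//B3LYP-D3(BJ)/def2-SVP in the gas phase turned out 28.6 kcal/mol too high. The path has a -91.9 kcal/mol reaction energy in electronic energy between the minima at the two ends of the path at ωB97M-V/def2-TZVP//B3LYP-D3(BJ)/def2-SVP in the gas phase.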